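Which way round does `N#CC#[N+][O-]` add to `C=C(C=O)CC`, and how high is the barrier each way?

Start with what the drawing gives you. In `N#C[C:8]#[N+:3][O-:9]` a cyano group sits on C8, and the chain runs on from C8 through N3 to the terminal O9. N3 bears a formal positive charge and O9 a formal negative one. In `CC[C:4](C=O)=[CH2:5]` the double bond joins C4 and C5. C4 bears an ethyl group and an aldehyde group, while C5 is a plain methylene end.

Now the fork. Each molecule offers two reacting ends, and they can meet in two ways. On the substituted carbon at carbon path, C8 binds C4 and O9 binds C5, as in `N#C[C:8]#[N+:3][O-:9].CC[C:4](C=O)=[CH2:5]>>CC[C@@:4]1(C=O)[C:8](C#N)=[N:3][O:9][CH2:5]1`. On the substituted carbon at oxygen path, C8 binds C5 and O9 binds C4, as in `N#C[C:8]#[N+:3][O-:9].CC[C:4](C=O)=[CH2:5]>>CC[C@:4]1(C=O)[O:9][N:3]=[C:8](C#N)[CH2:5]1`. Two new bonds form in each case, C8-N3 drops from a triple to a double bond, and C4-C5 drops to a single bond. The products are `CC[C@:4]1(C=O)[CH2:5][O:9][N:3]=[C:8]1C#N` and `CC[C@@:4]1(C=O)[CH2:5][C:8](C#N)=[N:3][O:9]1`, each with a five-membered ring of C4, C5, C8, N3 and O9, and C4 keeps its ethyl and aldehyde groups in both.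

What would one guess from the structures alone? The forecaster reasoned that the cyano group and the aldehyde would both withdraw electrons and that the dipole would be the more electrophilic partner. It reasoned that C8 would bind the alkene carbon with the larger share of the filled frontier orbital, and that this carbon would be C5. The forecaster argued that C8 meeting C4 would bring the cyano group into the same region as the ethyl and aldehyde groups. It thought that the small O9 would tolerate the substituted carbon. The forecaster expected that the substituted carbon at oxygen path would have the lower barrier, and it guessed a figure for the gap between the two barriers.

For the energies, unless something else is named, an energy here is an electronic energy at ωB97M-V/def2-TZVP on geometries from B3LYP-D3(BJ)/def2-SVP in the gas phase, and a barrier is counted from the separated molecules. The blind forecast that the substituted carbon at oxygen path would have the lower barrier holds: the barrier in electronic energy above the separated molecules at ωB97M-V/def2-TZVP//B3LYP-D3(BJ)/def2-SVP in the gas phase on the substituted carbon at oxygen path, 12.5 kcal/mol, is lower than that on the substituted carbon at carbon path, 16.0 kcal/mol. On the size of the gap, the blind forecast of 2.5 kcal/mol for the gap by which the substituted carbon at oxygen path would lie below the other, both barriers taken in electronic energy above the separated molecules at ωB97M-V/def2-TZVP//B3LYP-D3(BJ)/def2-SVP in the gas phase, came out 1.0 kcal/mol too small, which counts as a hit.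

Let us go to the saddle points themselves, where two bonds are forming at once. The bond orders are of Wiberg's kind, in the IAO basis and the charges are IAO charges, at B3LYP-D3(BJ)/def2-SVP. The optimised structures carry the account from here. One has lengths of 2.28 Å for C8-C4 and 2.23 Å for O9-C5 at the transition state of the substituted carbon at carbon path, and O9-C5 and C8-C4 are about equally far along at the transition state of the substituted carbon at carbon path. The other has lengths of 2.21 Å for C8-C5 and 2.50 Å for O9-C4 at the transition state of the substituted carbon at oxygen path. The transition state is early in both paths.

Setting the two saddle points on one scale, the substituted carbon at oxygen path is favoured over the substituted carbon at carbon path, of the paths computed, and the barrier in electronic energy above the separated molecules at ωB97M-V/def2-TZVP//B3LYP-D3(BJ)/def2-SVP in the gas phase of the substituted carbon at oxygen path lies 3.5 kcal/mol below that of the substituted carbon at carbon path.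

What sets the two saddle points apart? Look at the atoms in turn. For C8, the atom with the cyano group, the charge on C8 at the transition state of the substituted carbon at carbon path, -0.01 e, and that at the transition state of the substituted carbon at oxygen path, 0.00 e, are about the same. The methylene end C5 carries a charge of -0.21 e on C5 at the transition state of the substituted carbon at carbon path, beside a charge of -0.26 e on C5 at the transition state of the substituted carbon at oxygen path.

Next comes the end point of each path: the reaction energy in electronic energy between the separate, relaxed molecules of the two sides at ωB97M-V/def2-TZVP//B3LYP-D3(BJ)/def2-SVP in the gas phase on the substituted carbon at oxygen path, -50.2 kcal/mol, is lower than that on the substituted carbon at carbon path, -46.1 kcal/mol.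

The method behind the geometries has its own pair of barriers: the barrier in electronic energy above the separated molecules at B3LYP-D3(BJ)/def2-SVP in the gas phase on the substituted carbon at oxygen path, 8.8 kcal/mol, is lower than that on the substituted carbon at carbon path, 12.7 kcal/mol.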